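I start with the drawing: `C[Si:3]Cl.C[SiH:6](C)c1ccc(F)cc1>>C[Si@H:3](Cl)[Si:6](C)(C)c1ccc(F)cc1`. Two silicon atoms stand at the reacting site. Si3 bears one methyl group and one chlorine atom, so I count two groups on it. Si6 bears two methyl groups, a fluorophenyl ring and H6, so I count four. The fluorine sits para on that ring, and the ring is attached to Si6 through one of its carbons. Good. I name the step now. As drawn, from left to right, this step is an insertion of a silylene into the Si-H bond of a hydrosilane. The silylene in this step bears a chlorine atom on its silicon.

Next I list the changes. Si3-Si6 forms. Si3-H6 forms. Si6-H6 breaks. That makes two bonds formed and one broken. Two of the three changing bonds touch H6: Si3-H6 and Si6-H6. The third, Si3-Si6, joins the two silicon atoms. H6 moves from Si6 to Si3. On the right side, Si3 bears the methyl group, the chlorine atom, Si6 and the former H6, four groups in all. Si6 bears two methyl groups, the ring and Si3, four again. The chlorine, the ring and all three methyl groups keep their silicon atoms. That settles the drawing. A height or a position on the path lies beyond it, so I go to the calculation.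

I fix my terms. The setting, unless another is named: electronic energy, B3LYP-D3(BJ)/def2-SVP, the gas phase, with a barrier measured from the complex of the two partners. Bond orders are Wiberg bond orders in the IAO basis and charges are IAO charges. The atoms to watch are Si3, Si6 and H6. 1% of the way along the stretch of the path in which the bonds change, the electronic energy at B3LYP-D3(BJ)/def2-SVP in the gas phase lies 4.5 kcal/mol above the complex of the two partners; Si3-Si6 measures 2.84 Å (bond order 0.20), Si3-H6 measures 1.83 Å (0.30), Si6-H6 measures 1.54 Å (0.62).

How high is the climb? The calculation finds a barrier of 11.9 kcal/mol in electronic energy above the complex of the two partners at B3LYP-D3(BJ)/def2-SVP in the gas phase. The same climb comes out as a barrier of 7.9 kcal/mol in electronic energy above the complex of the two partners at ωB97M-V/def2-TZVP//B3LYP-D3(BJ)/def2-SVP in the gas phase.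

Where does the transition state lie? The transition state comes at 57% of the stretch of the path in which the bonds change. How much of the change in bond order has happened there? The three forming and breaking bonds have made 55% of their change in bond order at the transition state, on average: by that measure (under 40% early, over 60% late) it is central; where it lies on the way, in per cent of the stretch, is another measure. The path has a single stage.

Past the transition state I return to H6 and its two silicon partners. 77% of the way along the stretch of the path in which the bonds change, the electronic energy at B3LYP-D3(BJ)/def2-SVP in the gas phase lies 8.3 kcal/mol above the complex of the two partners; Si3-Si6 measures 2.36 Å (bond order 0.78), Si3-H6 measures 1.58 Å (0.80), Si6-H6 measures 2.10 Å (0.12). From the point at 77% of that stretch the energy has 43.0 kcal/mol yet to fall to the minimum at the product end of the path. Overall the calculation gives a -34.7 kcal/mol reaction energy in electronic energy between the minima at the two ends of the path at B3LYP-D3(BJ)/def2-SVP in the gas phase.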